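`C/[N+:8]([CH2-:9])=[CH:6]/C#N.C[C:1]#[CH:4]>>C[N:8]1[CH2:9][CH:4]=[C:1](C)[C@@H:6]1C#N`

`C=C/[CH:6]=[N+:8](/C)[CH2-:9].C[C:1]#[CH:4]>>C=C[C@@H:6]1[N:8](C)[CH2:9][CH:4]=[C:1]1C`

Read from left to right, both reactions drawn here are of one class: each is a 1,3-dipolar cycloaddition of an azomethine ylide to an alkyne.

Both reactions use the same alkyne, propyne, and an ylide built on the same core: N8 carries a methyl group and a positive charge, is double-bonded to C6 and is bonded to C9, a methylene end with the negative charge. In propyne, C1 holds the methyl group and C4 is the terminal carbon with its hydrogen. In the cyano member and the vinyl member alike, two bonds form, C6-C1 and C9-C4, and none breaks. The one change is the group on C6: a cyano group in the cyano member, a vinyl group in the vinyl member. C6 gains a bond, and the group sits directly on it. Each product is a neutral five-membered ring of N8, C9, C4, C1 and C6, with C1-C4 now a double bond, C6-N8 now a single bond, methyl groups on N8 and C1, and the changed group on C6, which is now a stereocentre.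

The two barriers have the same kind of zero: the separated molecules; the geometries come from B3LYP-D3(BJ)/def2-SVP for both levels; the numbers compared are electronic energies in the gas phase; two barriers that lie 1.0 kcal/mol or less apart count as too close to call.

At M06-2X/def2-TZVP, the cyano member has a barrier of 4.9 kcal/mol and the vinyl member one of 2.9 kcal/mol: the vinyl member has the lower barrier, by 2.0 kcal/mol.

At ωB97M-V/def2-TZVP one finds a barrier of 4.6 kcal/mol for the cyano member and of 2.6 kcal/mol for the vinyl member: the vinyl member has the lower barrier, by 2.0 kcal/mol.

With the change of level the cyano member's barrier moves by -0.3 kcal/mol and the vinyl member's by -0.3 kcal/mol; the gap, the vinyl member's barrier less the cyano member's, stays at -2.0 kcal/mol: unchanged to the tenth.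

Among 77 counted pairs that 77 reactions of the class form, a single barrier moves by a median of 0.6 kcal/mol, the gap of a pair by a median of 0.2 kcal/mol, signs left aside; eight of ten gaps stay within 0.3 kcal/mol; counted over the 51 pairs whose gap is called at M06-2X/def2-TZVP: the same order at ωB97M-V/def2-TZVP in 45, the other order in none, too close to call in 6; the count takes in this pair too.

Where a further pair of the class comes in, what the gap is at M06-2X/def2-TZVP serves as the estimate at ωB97M-V/def2-TZVP, and eight of ten stay within 0.3 kcal/mol of that; the barriers themselves move at least twice as far: 0.6 kcal/mol in the median against 0.2 kcal/mol; how true either level is lies outside these numbers.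

Here the gap moves by 0.0 kcal/mol, which is within the allowance of 0.3 kcal/mol; the vinyl member has the lower barrier at M06-2X/def2-TZVP and at ωB97M-V/def2-TZVP alike: the order holds.

How often such an estimate holds was counted on some computed cases of the class; for further cases it may hold less often.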